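`CC/[CH:5]=[N+:3](/C)[O-:6].C/[CH:4]=[CH:2]\CC#N`

The ring to keep in view at the saddle point has five atoms, C5, N3, O6, C4 and C2, and they come from this step: `CC/[CH:5]=[N+:3](/C)[O-:6].C/[CH:4]=[CH:2]\CC#N>>CC[C@@H:5]1[N:3](C)[O:6][C@H:4](C)[C@@H:2]1CC#N`. The step drawn here, read from left to right, is a 1,3-dipolar cycloaddition of a nitrone to an alkene. Reading the structures: C5 carries the ethyl group and has a double bond to N3, and N3 carries a methyl group and the negatively charged O6. On the other partner, C4 carries a methyl group, C2 carries a methylene with the cyano group on it, and C2-C4 is the double bond. Two bonds form, C5-C2 and O6-C4. C5-N3 drops to a single bond, and so does C2-C4. The saddle point is exo, with the methyl group as the reference group on the alkene.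

The saddle point and the minima on both sides were optimised at B3LYP-D3(BJ)/def2-SVP, and every other level here is a single point on those geometries. How high is the barrier? How far does that number differ from level to level on the same structures?

Unless something else is named, an energy here is an electronic energy at B3LYP-D3(BJ)/def2-SVP in the gas phase and a barrier is counted from the separated molecules. The calculation gives a barrier of 7.9 kcal/mol above the separated molecules, in electronic energy at B3LYP-D3(BJ)/def2-SVP in the gas phase. For the whole step it has a reaction energy of -29.5 kcal/mol between the separate, relaxed molecules of the two sides, in electronic energy at B3LYP-D3(BJ)/def2-SVP in the gas phase.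

Change the basis set alone. On those geometries the step now has a barrier of 7.8 kcal/mol above the separated molecules, in electronic energy at B3LYP-D3(BJ)/6-31G(d)//B3LYP-D3(BJ)/def2-SVP in the gas phase. With it comes a reaction energy of -31.0 kcal/mol between the separate, relaxed molecules of the two sides, in electronic energy at B3LYP-D3(BJ)/6-31G(d)//B3LYP-D3(BJ)/def2-SVP in the gas phase. Set against B3LYP-D3(BJ)/def2-SVP, B3LYP-D3(BJ)/6-31G(d)//B3LYP-D3(BJ)/def2-SVP moves the barrier, counted from the separated molecules, by 0.1 kcal/mol: the two values count as about the same; both barriers are in electronic energy in the gas phase.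

Now a change of functional, back on the basis set of the geometry. Here the step has a barrier of 7.1 kcal/mol above the separated molecules, in electronic energy at PBE0-D3(BJ)/def2-SVP//B3LYP-D3(BJ)/def2-SVP in the gas phase. Beside it stands a reaction energy of -36.2 kcal/mol between the separate, relaxed molecules of the two sides, in electronic energy at PBE0-D3(BJ)/def2-SVP//B3LYP-D3(BJ)/def2-SVP in the gas phase. Set against B3LYP-D3(BJ)/def2-SVP, PBE0-D3(BJ)/def2-SVP//B3LYP-D3(BJ)/def2-SVP moves the barrier, counted from the separated molecules, by 0.8 kcal/mol: the two values count as about the same; both barriers are in electronic energy in the gas phase.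

Then the same functional on a different basis set. The computed values are a barrier of 11.5 kcal/mol above the separated molecules, in electronic energy at PBE0-D3(BJ)/def2-TZVP//B3LYP-D3(BJ)/def2-SVP in the gas phase and, for the whole step, a reaction energy of -31.0 kcal/mol between the separate, relaxed molecules of the two sides, in electronic energy at PBE0-D3(BJ)/def2-TZVP//B3LYP-D3(BJ)/def2-SVP in the gas phase. Set against B3LYP-D3(BJ)/def2-SVP, PBE0-D3(BJ)/def2-TZVP//B3LYP-D3(BJ)/def2-SVP raises the barrier, counted from the separated molecules, by 3.6 kcal/mol; both barriers are in electronic energy in the gas phase.

Two more functionals remain. On the same geometries, the first of the two has a barrier of 13.8 kcal/mol above the separated molecules, in electronic energy at M06-2X/def2-TZVP//B3LYP-D3(BJ)/def2-SVP in the gas phase. Its partner number is a reaction energy of -32.1 kcal/mol between the separate, relaxed molecules of the two sides, in electronic energy at M06-2X/def2-TZVP//B3LYP-D3(BJ)/def2-SVP in the gas phase. Set against B3LYP-D3(BJ)/def2-SVP, M06-2X/def2-TZVP//B3LYP-D3(BJ)/def2-SVP raises the barrier, counted from the separated molecules, by 5.9 kcal/mol; both barriers are in electronic energy in the gas phase.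

Last on the list, again on those geometries, the step has a barrier of 12.9 kcal/mol above the separated molecules, in electronic energy at ωB97X-D/6-311+G(d,p)//B3LYP-D3(BJ)/def2-SVP in the gas phase. Next to it goes a reaction energy of -31.9 kcal/mol between the separate, relaxed molecules of the two sides, in electronic energy at ωB97X-D/6-311+G(d,p)//B3LYP-D3(BJ)/def2-SVP in the gas phase. Set against B3LYP-D3(BJ)/def2-SVP, ωB97X-D/6-311+G(d,p)//B3LYP-D3(BJ)/def2-SVP raises the barrier, counted from the separated molecules, by 5.0 kcal/mol; both barriers are in electronic energy in the gas phase.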